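`C/[C:2](C1OCCO1)=[S+:4]\[O-:6].FC(F)(F)[C:3]#[CH:5]>>C[C@@:2]1(C2OCCO2)[S:4][O:6][CH:5]=[C:3]1C(F)(F)F`

`CC/[C:2](C)=[S+:4]/[O-:6].FC(F)(F)[C:3]#[CH:5]>>CC[C@:2]1(C)[S:4][O:6][CH:5]=[C:3]1C(F)(F)F`

The two reactions shown share their class: either one, taken from left to right as drawn, is a 1,3-dipolar cycloaddition of a sulfine (a thiocarbonyl oxide) to an alkyne.

One group separates the two reactions: the substituent on C2 is a 1,3-dioxolan-2-yl ring in the 1,3-dioxolan-2-yl member and an ethyl group in the ethyl member. The left-hand side of each reaction holds two molecules. One is the sulfine, in which C2 carries a methyl group and the varied group and is double-bonded to S4, with a formal positive charge on S4 and a formal negative charge on the terminal oxygen O6. The other, common to both members, is an alkyne with a triple bond between C3, which bears a trifluoromethyl group, and C5, which bears a hydrogen. The right-hand side of each reaction holds one uncharged molecule with a ring of five atoms: C2, S4, O6, C5 and C3. Two bonds form, C2-C3 and O6-C5. C2-S4 drops to a single bond, and C3-C5 drops to a double bond. The varied group stands directly on C2 on both sides, an atom whose bonds change: the sulfine carbon on the left, a ring atom bonded to S4 and C3 on the right. The attachment runs through the ring carbon between the two oxygen atoms in the 1,3-dioxolan-2-yl member and through the methylene carbon in the ethyl member.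

The structures of reactants and products were optimised once, in the gas phase, and both media use them; a difference of 1.0 kcal/mol or less is too close to call; above that, the lower reaction energy is the more negative or less positive one; one definition serves both members: right-hand side less left-hand side, taken between the separate, relaxed molecules of the two sides; what is compared throughout is the electronic reaction energy at B3LYP-D3(BJ)/def2-SVP. For the reaction energy in the gas phase the calculation returns -73.1 kcal/mol for the 1,3-dioxolan-2-yl member and -69.6 kcal/mol for the ethyl member; the 1,3-dioxolan-2-yl member's reaction energy is the lower of the two, by 3.5 kcal/mol. In a conductor-like polarizable continuum model of toluene the reaction energy of the 1,3-dioxolan-2-yl member is -70.6 kcal/mol and that of the ethyl member -66.9 kcal/mol; the difference comes to 3.7 kcal/mol, and the lower value belongs to the 1,3-dioxolan-2-yl member. The ethyl member's reaction energy less the 1,3-dioxolan-2-yl member's equals the energy of an exchange on paper, in which the ethyl member's reaction runs forwards and the 1,3-dioxolan-2-yl member's backwards. The shifts from the gas phase to the conductor-like model of toluene are +2.5 kcal/mol (the 1,3-dioxolan-2-yl member) and +2.7 kcal/mol (the ethyl member); with its sign, the difference is +3.5 kcal/mol before and +3.7 kcal/mol after the change, 0.2 kcal/mol apart. Within the class (566 counted pairs from 461 reactions), 0.3 kcal/mol is the median size of a difference's change, 2.5 kcal/mol that of a reaction energy's shift; in eight pairs out of ten the change is 0.5 kcal/mol or less; of 435 pairs with a lower member in the gas phase, that member is still the lower in the conductor-like model of toluene in 422, the other one in none, and the call is too close in 13; this pair is part of that count. If a further pair from the class is to be judged, the difference in the gas phase is kept as the estimate in the conductor-like model of toluene, with 0.5 kcal/mol either way covering eight cases out of ten; the lower member stays the lower in 422 of 435 pairs that can be ranked; the 0.3 kcal/mol of a difference compares with 2.5 kcal/mol for a reaction energy on its own: at least double; whether the continuum model is right in itself, these counts do not say. For this pair the rule is off by 0.2 kcal/mol, a miss within the 0.5 kcal/mol that covers eight pairs in ten; the ranking is the same both times: the 1,3-dioxolan-2-yl member lies lower in the gas phase and in the conductor-like model of toluene.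

How often such an estimate holds was counted on some computed cases of the class; for further cases it may hold less often.

Oxidised sulfur needs a larger basis than def2-SVP. With the geometries unchanged, a better level, ωB97M-V/def2-TZVP, gives gas-phase reaction energies of -60.2 kcal/mol for the 1,3-dioxolan-2-yl member and -56.6 kcal/mol for the ethyl member.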